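Two bonds have to be made in `CC[C:6]#[N+:2][O-:3].CO[C:8]#[CH:7]>>CC[c:6]1[n:2][o:3][c:8](OC)[cH:7]1`, C6-C7 and O3-C8, and the two triple bonds C6-N2 and C7-C8 have to be given up. The step drawn here, read from left to right, is a 1,3-dipolar cycloaddition of a nitrile oxide to an alkyne. On the left stand two molecules. The first, `CC[C:6]#[N+:2][O-:3]`, is propanenitrile oxide: C6 carries an ethyl group and is triple-bonded to N2, which bears the formal positive charge, and N2 is joined to O3, which bears the formal negative charge. The second, `[CH:7]#[C:8]OC`, is methoxyacetylene: its triple bond links C7, which carries one hydrogen, to C8, which carries the methoxy group through its oxygen. On the right stands one molecule, the isoxazole `CC[c:6]1[cH:7][c:8](OC)[o:3][n:2]1`, which has no formal charges. Its five-membered ring runs C6, N2, O3, C8, C7. The ring oxygen O3 and the methoxy oxygen are both bonded to C8, and C7, with its hydrogen, stands between the two substituted carbons. A reaction energy is the difference between the separate, relaxed molecules of the two sides; the energies are electronic, in the gas phase; both levels are run on one set of geometries, from B3LYP-D3(BJ)/def2-SVP. This step's reaction energy is -89.0 kcal/mol at M06-2X/def2-TZVP and -94.4 kcal/mol at ωB97M-V/def2-TZVP: a shift of -5.4 kcal/mol. For this class (231 counted steps), the shift has its median at -4.8 kcal/mol; -5.4 kcal/mol to -3.9 kcal/mol holds eight of ten; this step, one of those counted, lies at the lower end of that span. For a further step in this class, take 4.8 kcal/mol off the value at M06-2X/def2-TZVP, and the result estimates its reaction energy at ωB97M-V/def2-TZVP; the margin is 0.9 kcal/mol (how far the span above reaches from its median); the margin tells how well the one level can stand in for the other in this class, not how accurate either is. This step by the rule: -89.0 kcal/mol less 4.8 kcal/mol comes to -93.8 kcal/mol, where ωB97M-V/def2-TZVP gives -94.4 kcal/mol, 0.6 kcal/mol away, inside the margin.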